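`[CH:7]#[N+:1][CH2-:5].CCN(C)[C:8]#[N:4]`

Notes to self, on one saddle point and the many numbers called its barrier. Start with what sits where. In the first partner, C7 carries one hydrogen and a triple bond to N1; N1 bears the formal plus charge and also links to C5, a methylene end with the formal minus charge. In the second partner, C8 carries the ethylmethylamino group and a triple bond to N4. C7 and C5 are the two ends of a three-atom chain, and C8 and N4 are the two ends of a triple bond.

The reaction as drawn: `[CH:7]#[N+:1][CH2-:5].CCN(C)[C:8]#[N:4]>>CCN(C)[C:8]1=[N:4][CH2:5][N:1]=[CH:7]1`.

The step drawn here, read from left to right, is a 1,3-dipolar cycloaddition of a nitrile ylide to a nitrile.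

C7-C8 forms and C5-N4 forms. The product `CCN(C)C1=NCN=C1` holds a five-membered ring.

What is open? How high is the barrier of this step? In which kind of energy is it quoted, and where does the count start? How far apart do the possible zeros lie?

To fix the convention, unless something else is named, an energy here is an electronic energy at ωB97M-V/def2-TZVP on geometries from B3LYP-D3(BJ)/def2-SVP in the gas phase, and a barrier is counted from the separated molecules. For this saddle point the calculation gives a barrier of 8.4 kcal/mol in electronic energy above the separated molecules at ωB97M-V/def2-TZVP//B3LYP-D3(BJ)/def2-SVP in the gas phase.

Now up the ladder of energy kinds, one rung at a time. The zero-point rung brings a barrier of 10.0 kcal/mol in electronic energy with zero-point energy above the separated molecules at ωB97M-V/def2-TZVP//B3LYP-D3(BJ)/def2-SVP in the gas phase. The enthalpy rung brings a barrier of 9.3 kcal/mol in enthalpy above the separated molecules at ωB97M-V/def2-TZVP//B3LYP-D3(BJ)/def2-SVP in the gas phase.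

The next rung is the quantity that enters the rate constant of the step: the difference between the transition state and the starting state with all thermal terms included.

The plain free-energy rung brings a barrier of 21.4 kcal/mol in free energy (harmonic, 1 atm) above the separated molecules at ωB97M-V/def2-TZVP//B3LYP-D3(BJ)/def2-SVP in the gas phase. Swapping the treatment of the low modes gives a barrier of 22.0 kcal/mol in free energy (low modes after Grimme, 1 atm) above the separated molecules at ωB97M-V/def2-TZVP//B3LYP-D3(BJ)/def2-SVP in the gas phase. Changing the standard state gives a barrier of 19.5 kcal/mol in free energy (harmonic, 1 M) above the separated molecules at ωB97M-V/def2-TZVP//B3LYP-D3(BJ)/def2-SVP in the gas phase. With both changes in place, the saddle point stands at a barrier of 20.1 kcal/mol in free energy (low modes after Grimme, 1 M) above the separated molecules at ωB97M-V/def2-TZVP//B3LYP-D3(BJ)/def2-SVP in the gas phase.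

Then the starting point of the count. The two partners also form a complex, and that minimum at the reactant end of the path is a zero of its own. Counting from it, the calculation has a barrier of 13.6 kcal/mol in electronic energy above the complex of the two partners at ωB97M-V/def2-TZVP//B3LYP-D3(BJ)/def2-SVP in the gas phase. The same zero carries a barrier of 16.7 kcal/mol in free energy (harmonic, 1 M) above the complex of the two partners at ωB97M-V/def2-TZVP//B3LYP-D3(BJ)/def2-SVP in the gas phase.

One more check on the gap between the two zeros, this time at the geometry level.

Counted from the complex of the two partners the barrier in electronic energy at B3LYP-D3(BJ)/def2-SVP in the gas phase is 6.9 kcal/mol higher than counted from the separated molecules. Keep basis-set superposition in mind: with a double-zeta basis, partners that sit close use each other's basis functions, so the complex and the saddle point both come out a few kcal/mol too low relative to the separated molecules.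

Last, where the step leads.

The step has a reaction energy of -67.4 kcal/mol in electronic energy between the minima at the two ends of the path at ωB97M-V/def2-TZVP//B3LYP-D3(BJ)/def2-SVP in the gas phase.

The path shows a reaction energy of -63.0 kcal/mol in electronic energy between the minima at the two ends of the path at B3LYP-D3(BJ)/def2-SVP in the gas phase.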